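In `C[N:4]([CH2:3][CH:2]=[CH2:6])[C:9](c1ccc(C#N)cc1)=[CH2:8]>>C/[N:4]=[C:9](\c1ccc(C#N)cc1)[CH2:8][CH2:6][CH:2]=[CH2:3]`, N4 carries a methyl group, the allyl chain through C3, and C9. C9 in turn carries a para-cyanophenyl ring and the methylene end C8, while C6 is the methylene end of the allyl chain. What must change? C8-C6 forms and N4-C3 breaks. C9-N4 rises to a double bond and C3-C2 rises to a double bond, while C8-C9 drops to a single bond and C2-C6 drops to a single bond. The step drawn here, read from left to right, is a Claisen-type [3,3]-sigmatropic rearrangement of an allyl vinyl or allyl aryl ether, sulfide or amine. At the transition state the reacting atoms form a ring of six atoms, a chair.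

What could be foreseen from these structures alone? The forecaster reasoned that the nitrogen lone pair would stabilise the reactant by spreading into the enamine double bond and the cyanophenyl ring, though it was mistaken about the ring, which is only cross-conjugated at C9 and cannot share the lone pair. It thought that this sharing would be partly given up at the transition state and that the barrier would rise a little. The forecaster argued that a weak nitrogen-carbon single bond would be traded for a stronger carbon-carbon single bond. It expected the aryl ring to stay conjugated with the new carbon-nitrogen double bond, and it judged that the terminal alkene would cost some energy, mistakenly taking it to be less substituted when the allyl alkene is monosubstituted in both reactant and product. It concluded that the reaction would release energy.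

Before any number can be trusted, its terms must be fixed: here the level is ωB97M-V/def2-TZVP//B3LYP-D3(BJ)/def2-SVP in the gas phase, energies are told in electronic energy and a barrier is measured from the reactant at its lowest located minimum, save where something else is named. How high is the saddle point, then? The calculation gives a barrier that comes to 41.5 kcal/mol above the reactant at its lowest located minimum, in electronic energy at ωB97M-V/def2-TZVP//B3LYP-D3(BJ)/def2-SVP in the gas phase. The blind forecast of 27.0 kcal/mol for the barrier in electronic energy above the reactant at its lowest located minimum at ωB97M-V/def2-TZVP//B3LYP-D3(BJ)/def2-SVP in the gas phase was 14.5 kcal/mol too low.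

Is bare electronic energy the right kind to quote? With vibrations counted at their zero point, the figure becomes a barrier that comes to 40.0 kcal/mol above the reactant at its lowest located minimum, in electronic energy with zero-point energy at ωB97M-V/def2-TZVP//B3LYP-D3(BJ)/def2-SVP in the gas phase. Enthalpy brings a barrier that comes to 39.7 kcal/mol above the reactant at its lowest located minimum, in enthalpy at ωB97M-V/def2-TZVP//B3LYP-D3(BJ)/def2-SVP in the gas phase. Free energy brings a barrier that comes to 40.8 kcal/mol above the reactant at its lowest located minimum, in free energy (harmonic, 1 atm) at ωB97M-V/def2-TZVP//B3LYP-D3(BJ)/def2-SVP in the gas phase. What about the soft vibrations? In the treatment of low modes after Grimme, each vibration's entropy lies between that of a harmonic oscillator and that of a free rotor, the softer the vibration the closer to the rotor, while zero-point energy and enthalpy stay harmonic. That treatment yields a barrier that comes to 40.5 kcal/mol above the reactant at its lowest located minimum, in free energy (low modes after Grimme, 1 atm) at ωB97M-V/def2-TZVP//B3LYP-D3(BJ)/def2-SVP in the gas phase. Does the standard state matter? The two treatments give a barrier that comes to 40.8 kcal/mol above the reactant at its lowest located minimum, in free energy (harmonic, 1 M) at ωB97M-V/def2-TZVP//B3LYP-D3(BJ)/def2-SVP in the gas phase and a barrier that comes to 40.5 kcal/mol above the reactant at its lowest located minimum, in free energy (low modes after Grimme, 1 M) at ωB97M-V/def2-TZVP//B3LYP-D3(BJ)/def2-SVP in the gas phase.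

From where is the climb counted? Up to now the count began at the reactant at its lowest located minimum. The minimum at the reactant end of the path is a starting point of its own, and from it the calculation has a barrier that comes to 39.2 kcal/mol above the minimum at the reactant end of the path, in electronic energy at ωB97M-V/def2-TZVP//B3LYP-D3(BJ)/def2-SVP in the gas phase.

Where does the step lead? The path yields a reaction energy that comes to -8.8 kcal/mol between the minima at the two ends of the path, in electronic energy at ωB97M-V/def2-TZVP//B3LYP-D3(BJ)/def2-SVP in the gas phase. The same path shows a reaction energy that comes to -6.7 kcal/mol between the minima at the two ends of the path, in electronic energy at B3LYP-D3(BJ)/def2-SVP in the gas phase. The step has a reaction energy that comes to -6.6 kcal/mol between the reactant and the product, each at its lowest located minimum, in electronic energy at ωB97M-V/def2-TZVP//B3LYP-D3(BJ)/def2-SVP in the gas phase. The blind forecast of -13.0 kcal/mol for the reaction energy in electronic energy between the reactant and the product, each at its lowest located minimum at ωB97M-V/def2-TZVP//B3LYP-D3(BJ)/def2-SVP in the gas phase was 6.4 kcal/mol too low.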